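The forecaster had before it only the drawn structures, the list of bonds that change, the level and the medium of the calculation; it had no energy, no length and no bond order. The reactant `[CH2:2]=[CH:9][O:3][CH2:1][C:7](=[CH2:6])c1ccoc1` is an ether in which O3 joins a vinyl group, C9 and C2, to the methylene carbon C1. C1 is bonded to C7, which carries a double bond to the methylene carbon C6 and a furan ring attached through its position next but one to the ring oxygen. The product `[CH2:1]=[C:7]([CH2:6][CH2:2][CH:9]=[O:3])c1ccoc1` is an aldehyde. Between the two drawings C2-C6 forms and O3-C1 breaks. In the same step C9-O3 rises to a double bond, C1-C7 rises to a double bond, C2-C9 drops to a single bond and C7-C6 drops to a single bond. The reacting atoms C1, O3, C9, C2, C6 and C7 form a ring of six atoms at the transition state, in a chair.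

The forecaster reasoned, mistakenly, that the furyl group on C7 could spread out whatever radical or cationic character the allyl part takes on; in an allyl radical or cation that character lies on the end carbons, here C1 and C6, and does not spread into a group on the middle carbon. It expected from its mistaken premise a barrier somewhat below that of an ether without such a group. The forecaster thought that the vinyl end, which bears no substituent, would add no further polarization. For the geometry it expected the carbon-oxygen bond to be stretched past its resting length, while the new carbon-carbon contact should remain long. The forecaster judged that the energy released on making the carbonyl group would pull the saddle point toward the reactant side. It guessed that this pull would not be enough to move the saddle point away from the middle of the path.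

The geometry comes before the energy. The ether bond starts with an O3-C1 distance of 1.42 Å at the reactant end of the path, and the optimised saddle point has an O3-C1 distance of 1.90 Å at the transition state. On this stretched bond, the forecast of 1.95 Å for O3-C1 came out 0.05 Å too long, which counts as a hit. The other end of the ring is the contact between the two methylene carbons. There the saddle point shows a C2-C6 distance of 2.32 Å, on the way to a C2-C6 distance of 1.54 Å at the product end of the path. The blind forecast of 2.30 Å for C2-C6 at the transition state came out 0.02 Å too short, which counts as a hit.

How far have the bonds come by this point? A convention is needed for the answer: by bond order is meant the Wiberg bond order in the IAO basis, by charge the IAO charge, at B3LYP-D3(BJ)/def2-SVP. The calculation assigns a bond order of 0.46 for O3-C1 at the transition state and a bond order of 0.33 for C2-C6. Measured against the whole change of each bond, O3-C1 stands at 51% of its change in bond order, and C2-C6 stands at 33% of its change in bond order. The four bonds of the ring that only change their order stand between single and double: the saddle point has a bond order of 1.37 for C9-O3 and a bond order of 1.33 for C1-C7, and beside them a bond order of 1.53 for C2-C9 and a bond order of 1.49 for C7-C6. Over the six bonds this amounts to a synchronicity of 0.78 at the transition state, and the path has a single stage. The two forming and breaking bonds have made 42% of their change in bond order on average at the transition state. Regarding the place of the saddle point on the path, the blind forecast that the transition state would be central holds: the saddle point is central.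

The charges are read against the reactant. Oxygen goes from -0.34 e on O3 at the reactant end of the path to -0.42 e on O3 at the transition state. The carbon it leaves goes from -0.04 e on C1 at the reactant end of the path to -0.12 e on C1 at the transition state.

The energies remain, and their convention is this: barriers are counted from the minimum at the reactant end of the path; unless something else is named they are given in free energy (low modes after Grimme, 1 M), in the gas phase, at ωB97M-V/def2-TZVP//B3LYP-D3(BJ)/def2-SVP. The rearrangement to the aldehyde comes with a -17.2 kcal/mol reaction energy in free energy (low modes after Grimme, 1 M) between the minima at the two ends of the path at ωB97M-V/def2-TZVP//B3LYP-D3(BJ)/def2-SVP in the gas phase. The climb to the chair saddle point comes out as a barrier of 31.6 kcal/mol in free energy (low modes after Grimme, 1 M) above the minimum at the reactant end of the path at ωB97M-V/def2-TZVP//B3LYP-D3(BJ)/def2-SVP in the gas phase. As to its height, the blind forecast of 29.5 kcal/mol for the barrier in free energy (low modes after Grimme, 1 M) above the minimum at the reactant end of the path at ωB97M-V/def2-TZVP//B3LYP-D3(BJ)/def2-SVP in the gas phase came out 2.1 kcal/mol too low.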